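Read the groups on and next to the reacting atoms straight off the reaction as drawn: `CC(=O)C1(C(C)=O)CC[C:5](=[O+:7][O-:3])[CH2:6]C1>>CC(=O)C1(C(C)=O)CC[C:5]([O:7][OH:3])=[CH:6]C1`. The step drawn here, read from left to right, is a 1,4-shift of a hydrogen from the syn alkyl group of a carbonyl oxide to its end oxygen. What does the reactant carry at its reacting end? C5 is a carbon of a six-membered carbocycle, and it has a double bond to O7. O7 bears a positive formal charge and a single bond to O3, and O3 bears a negative formal charge. Bonded to C5 in the ring stands C6, a methylene carbon, and H6 is one of its two hydrogens. And the remaining groups? Two acetyl groups share one quaternary ring carbon, which lies across the ring from C5, with two ring carbons between them on either side. Now follow the chain C6, C5, O7, O3: H6 starts on one end of it and is drawn on the other end in the product. Which bonds change? The H6-C6 bond breaks and H6-O3 forms, C6-C5 rises to a double bond, and C5-O7 drops to a single bond. The product is a neutral cyclohexene: C5 now bears a hydroperoxy group, with O3 as its end oxygen holding H6, and C6 bears one hydrogen. Measured from the reactant at its lowest located minimum, the two barriers share one level, B3LYP-D3(BJ)/def2-SVP, which also gave geometries and harmonic frequencies; the gas counts as ideal, 1 atm, 298.15 K; in this class one molecule passes through the saddle point. Zero-point energy, thermal enthalpy and entropy all change on the way up; the first two changes, and minus the temperature times the third, make the electronic barrier a free energy of activation. This step has an electronic barrier of 14.3 kcal/mol; in free energy it stands at 12.4 kcal/mol: a correction of -1.9 kcal/mol. Counted over 63 of the class's steps, the correction has a median of -2.4 kcal/mol; the middle four fifths reach from -3.4 kcal/mol to -2.0 kcal/mol; the step told here lies over that range. The rule to carry over: electronic barrier less 2.4 kcal/mol gives the barrier in free energy, within 1.0 kcal/mol for at least four in five counted steps. Tried on this step: 14.3 kcal/mol with 2.4 kcal/mol taken off comes to 11.9 kcal/mol; the calculation gives 12.4 kcal/mol: 0.5 kcal/mol off, inside the margin; the margin is the greater distance from the median to an end of the range, so a step past the end nearer the median may still fall inside it.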